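`Fc1ccc([N:4]=[N+:2]=[N-:1])cc1.COC(=O)[CH:7]=[CH2:6]`

Ring first. N4, N2, N1, C6 and C7: these five atoms form the ring in which the bonds change. I write the step out as drawn: `Fc1ccc([N:4]=[N+:2]=[N-:1])cc1.COC(=O)[CH:7]=[CH2:6]>>COC(=O)[C@@H:7]1[N:4](c2ccc(F)cc2)[N:2]=[N:1][CH2:6]1`.

As drawn, from left to right, this step is a 1,3-dipolar cycloaddition of an azide to an alkene.

I read the left side. N4 carries the fluorophenyl group. N2 bears the formal plus charge and N1 the formal minus charge. C7 carries the ester group and C6 is the methylene end. Good.

Now the right side. Two bonds form: N4-C7 and N1-C6. C7-C6 drops to a single bond. N4-N2 drops to a single bond. The formal charges are gone. The drawn product has a five-membered ring of three nitrogens and two carbons. N4 sits next to C7, so the nitrogen with the fluorophenyl group stands beside the carbon with the ester group. That part is settled.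

Now I need numbers, so I fix my terms. The level is B3LYP-D3(BJ)/def2-SVP in the gas phase, the energies are given in electronic energy and a barrier is counted from the complex of the two partners, unless something else is named. Bond orders are Wiberg bond orders in the IAO basis and charges are IAO charges.

The shape comes next. The calculation has the transition state s-cis: the non-reacting carbonyl group on C7 has its oxygen on the same side of its bond to C7 as the double bond C7-C6.

Now the path. Where does the transition state lie? 44% of the stretch of the path in which the bonds change lies before the transition state.

I stop there. N4-C7 and N1-C6 are the bonds to read: once 44% of the stretch of the path in which the bonds change lies behind, the electronic energy at B3LYP-D3(BJ)/def2-SVP in the gas phase has come to 17.7 kcal/mol above the complex of the two partners; N4-C7 measures 2.21 Å (bond order 0.29), N1-C6 measures 1.99 Å (0.46).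

How high is the barrier? The calculation gives a 17.7 kcal/mol barrier above the complex of the two partners, in electronic energy at B3LYP-D3(BJ)/def2-SVP in the gas phase. Beside it stands a 22.4 kcal/mol barrier above the complex of the two partners, in electronic energy at ωB97M-V/def2-TZVP//B3LYP-D3(BJ)/def2-SVP in the gas phase.

How far have the two forming bonds come at the transition state? The two forming bonds have made 38% of their change in bond order at the transition state, on average: by that measure (under 40% early, over 60% late) it is early; where it lies on the way, in per cent of the stretch, is another measure.

Along the path the bonds change in one stage.

I walk on. Past the saddle point I keep my eyes on C6 and C7. The two bonds to read are N4-C7 and N1-C6 once more. Once 76% of the stretch of the path in which the bonds change lies behind, the electronic energy at B3LYP-D3(BJ)/def2-SVP in the gas phase has come to 5.6 kcal/mol above the complex of the two partners; N4-C7 measures 1.90 Å (bond order 0.64), N1-C6 measures 1.59 Å (0.88).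

From the point at 76% of that stretch the energy has 22.3 kcal/mol yet to fall to the minimum at the product end of the path. The step has a -16.7 kcal/mol reaction energy between the minima at the two ends of the path, in electronic energy at B3LYP-D3(BJ)/def2-SVP in the gas phase.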